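The reactant end of the path holds an azimine, `COC(=O)[N-:5]/[N+:7](C)=[N:6]/C`, and an alkyne, `CC[C:1]#[CH:4]`, each with its bonds as drawn. The whole step as drawn is `COC(=O)[N-:5]/[N+:7](C)=[N:6]/C.CC[C:1]#[CH:4]>>CC[C:1]1=[CH:4][N:5](C(=O)OC)[N:7](C)[N:6]1C`. The azimine is a chain of three nitrogens. N5 is the anionic end and bears a methoxycarbonyl group; N7 in the middle is cationic and bears a methyl group; N6 bears a second methyl group and is double-bonded to N7. The alkyne has C1, which bears an ethyl group, triple-bonded to C4, which bears one hydrogen. Two bonds form, N6-C1 and N5-C4, and N6-N7 drops to a single bond. The C1-C4 triple bond stands as a double bond in the drawn product. C1, C4, N5, N7 and N6 make up its ring of five atoms. Each atom keeps its group: the methoxycarbonyl end N5 joins the hydrogen-bearing C4, and the methyl-bearing N6 joins the ethyl-bearing C1.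

The step drawn here, read from left to right, is a 1,3-dipolar cycloaddition of an azimine to an alkyne.

Two conventions come in here. Here energies are given in electronic energy at B3LYP-D3(BJ)/def2-SVP in the gas phase, unless something else is named, and a barrier is counted from the complex of the two partners. Further, bond orders are Wiberg bond orders in the IAO basis and charges are IAO charges. N6 is one end of the nitrogen chain and C1 one end of the triple bond; N5 and C4 are the other ends. Take these four atoms and the two distances between them. At 3% of the stretch of the path in which the bonds change the electronic energy at B3LYP-D3(BJ)/def2-SVP in the gas phase is 7.8 kcal/mol above the complex of the two partners, with N6-C1 at 2.61 Å (bond order 0.06), N5-C4 at 2.58 Å (0.06).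

The same four atoms carry the account on. Where does the transition state lie? The transition state lies at 42% of the stretch of the path in which the bonds change. The path runs in one stage.

How high does it stand? The calculation finds a barrier in electronic energy above the complex of the two partners at B3LYP-D3(BJ)/def2-SVP in the gas phase that comes to 15.6 kcal/mol. Beside it stands a barrier in electronic energy above the complex of the two partners at ωB97M-V/def2-TZVP//B3LYP-D3(BJ)/def2-SVP in the gas phase that comes to 18.6 kcal/mol.

How far have N6-C1 and N5-C4 come at that transition state? The two forming bonds have made 31% of their change in bond order at the transition state, on average: by that measure (under 40% early, over 60% late) it is early; where it lies on the way, in per cent of the stretch, is another measure.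

In the drawn product N6-C1 and N5-C4 are single bonds. What lengths and bond orders do these two bonds show toward the close of the stretch? At 96% of the stretch of the path in which the bonds change the electronic energy at B3LYP-D3(BJ)/def2-SVP in the gas phase is 30.8 kcal/mol below the complex of the two partners, with N6-C1 at 1.51 Å (bond order 1.02), N5-C4 at 1.53 Å (0.94). The point at 96% of that stretch is not the path's end: its energy stands 17.6 kcal/mol above the minimum at the product end of the path. For the step the calculation gives a reaction energy of -48.4 kcal/mol in electronic energy between the minima at the two ends of the path at B3LYP-D3(BJ)/def2-SVP in the gas phase.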